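What do people mean by "the barrier" of this step, when a calculation can offer several numbers for one saddle point?

Let us begin with the groups around the reacting atoms in `C[C:6]#[N+:3][N-:2][C:1](c1ccncc1)=[C:8](C)[CH3:9]>>C/[CH:6]=[N:3]/[N:2]=[C:1](/c1ccncc1)[C:8](C)=[CH2:9]`. On the left, C6 carries a methyl group and is triple-bonded to N3. N3 bears a formal positive charge and N2 a formal negative charge. N2 is joined to C1, which carries a pyridine ring and is double-bonded to C8. C8 holds two methyl groups, and one of them is the group with C9 and H9.

Now compare the right-hand side. The former H9 stands on C6, next to the methyl group there. The H9-C9 bond breaks and the H9-C6 bond forms. C9-C8 rises to a double bond, and so does C1-N2. C8-C1 drops to a single bond. N3-C6 is drawn triple on the left and double on the right.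

The step drawn here, read from left to right, is a [1,6] shift of hydrogen from a methyl group, cis to the dipole on the far carbon of the vinyl group, to the nitrile carbon of an N-vinyl nitrile imine, giving an azine.

This shift is one of two rival steps of this nitrile imine, and this calculation does not show it to beat the other, ring closure to a 4H-pyrazole.

Two questions are open for this saddle point. From which point do we count its height? And how far does the number move when the structures stay the same and the level of theory changes?

We need a convention before any energy: the level is ωB97M-V/def2-TZVP//B3LYP-D3(BJ)/def2-SVP in the gas phase, the energies are given in electronic energy and a barrier is counted from the reactant at its lowest located minimum, unless something else is named. On that convention, the saddle point of this step stands at a barrier of 24.9 kcal/mol above the reactant at its lowest located minimum, in electronic energy at ωB97M-V/def2-TZVP//B3LYP-D3(BJ)/def2-SVP in the gas phase.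

A second starting point lies on the path itself, at its reactant end. Counted from there, the same saddle point has a barrier of 21.6 kcal/mol above the minimum at the reactant end of the path, in electronic energy at ωB97M-V/def2-TZVP//B3LYP-D3(BJ)/def2-SVP in the gas phase.

Now for the level of theory, with the geometries held fixed. One set of structures, the saddle point and the minima on both sides as optimised at B3LYP-D3(BJ)/def2-SVP, gives a barrier in electronic energy above the reactant at its lowest located minimum in the gas phase of 22.5 kcal/mol at B3LYP-D3(BJ)/def2-SVP, 21.8 kcal/mol at B3LYP-D3(BJ)/6-31G(d), 23.9 kcal/mol at ωB97X-D/6-311+G(d,p), 23.6 kcal/mol at ωB97X-D/def2-SVP and 24.9 kcal/mol at ωB97M-V/def2-TZVP.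

Each of three levels can also be set against the level that produced the geometries. For the first, with B3LYP-D3(BJ)/def2-SVP as the reference, B3LYP-D3(BJ)/6-31G(d)//B3LYP-D3(BJ)/def2-SVP moves the barrier, counted from the reactant at its lowest located minimum, by no more than 0.7 kcal/mol, in electronic energy in the gas phase: the two values count as about the same. For the second, with B3LYP-D3(BJ)/def2-SVP as the reference, ωB97X-D/6-311+G(d,p)//B3LYP-D3(BJ)/def2-SVP gives a barrier, counted from the reactant at its lowest located minimum, that is 1.4 kcal/mol higher, in electronic energy in the gas phase. For the third, with B3LYP-D3(BJ)/def2-SVP as the reference, ωB97X-D/def2-SVP//B3LYP-D3(BJ)/def2-SVP gives a barrier, counted from the reactant at its lowest located minimum, that is 1.1 kcal/mol higher, in electronic energy in the gas phase.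

Finally, where does the step lead? The azine ends the path with a reaction energy that comes to -24.9 kcal/mol between the minima at the two ends of the path, in electronic energy at B3LYP-D3(BJ)/def2-SVP in the gas phase. The step has a reaction energy that comes to -30.0 kcal/mol between the minima at the two ends of the path, in electronic energy at ωB97M-V/def2-TZVP//B3LYP-D3(BJ)/def2-SVP in the gas phase.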